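This case rests on two small partners and on what sits beside their reacting atoms. One partner is `[N-:3]=[N+:6]=[O:7]`, nitrous oxide, a chain of three atoms. N3 stands at one end with a formal negative charge, N6 in the middle with a formal positive charge, and O7 at the other end. The other partner is `CCOC(=O)C[C:5]#[CH:4]`, a terminal alkyne. Its C4 carries a single hydrogen. Its C5 carries a methylene group, and that methylene joins the ester group, so one carbon lies between C5 and the ester group.

Each end of the chain can meet each alkyne carbon, and this gives a fork. On the path named substituted carbon at nitrogen, drawn as `[N-:3]=[N+:6]=[O:7].CCOC(=O)C[C:5]#[CH:4]>>CCOC(=O)C[c:5]1[n:3][n:6][o:7][cH:4]1`, O7-C4 and N3-C5 form. On the path named substituted carbon at oxygen, drawn as `[N-:3]=[N+:6]=[O:7].CCOC(=O)C[C:5]#[CH:4]>>CCOC(=O)C[c:5]1[o:7][n:6][n:3][cH:4]1`, O7-C5 and N3-C4 form. Each path closes a ring of five atoms, `CCOC(=O)Cc1conn1` on the one and `CCOC(=O)Cc1cnno1` on the other. The side chain stands on the ring carbon next to nitrogen in the one ring and next to oxygen in the other.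

From these structures the forecaster reasoned that N3 would be the nucleophilic end of the chain and that O7 would be the electrophilic end, which is probably mistaken, as the usual polarity of nitrous oxide is the reverse. It reasoned that the ester group would act as a weak inductive withdrawer across the methylene. The forecaster expected attack by a nucleophile at C4, in the mistaken belief that a developing electron deficiency would then rest on C5 beside its alkyl branch, whereas such an attack would build up negative charge on C5. The forecaster assumed that the nitrogen-carbon bond would run ahead of the oxygen-carbon bond, so that the site where N3 binds should fix the regiochemistry. O7 would then close onto C5. On those premises, the reverse placement would be electronically mismatched. The forecaster expected that the substituted carbon at oxygen path would have the lower barrier.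

The level is ωB97M-V/def2-TZVP//B3LYP-D3(BJ)/def2-SVP in the gas phase, the energies are given in electronic energy and a barrier is counted from the separated molecules, unless something else is named. As to the two barriers, the blind forecast that the substituted carbon at oxygen path would have the lower barrier does not hold: the barrier in electronic energy above the separated molecules at ωB97M-V/def2-TZVP//B3LYP-D3(BJ)/def2-SVP in the gas phase on the substituted carbon at nitrogen path, 28.6 kcal/mol, and that on the substituted carbon at oxygen path, 28.0 kcal/mol, are about the same.

What do the two saddle points look like? At each transition state the reacting atoms form a ring of five atoms. By bond order is meant the Wiberg bond order in the IAO basis, by charge the IAO charge, at B3LYP-D3(BJ)/def2-SVP. One saddle point has lengths of 2.11 Å for O7-C4 and 2.06 Å for N3-C5 at the transition state of the substituted carbon at nitrogen path, and the other has lengths of 2.19 Å for O7-C5 and 1.99 Å for N3-C4 at the transition state of the substituted carbon at oxygen path. In terms of progress along the new bonds, at the transition state of the substituted carbon at nitrogen path, N3-C5 and O7-C4 are about equally far along. The transition state is early in both paths.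

How far apart do the two barriers stand? The barrier in electronic energy above the separated molecules at ωB97M-V/def2-TZVP//B3LYP-D3(BJ)/def2-SVP in the gas phase of the substituted carbon at oxygen path and that of the substituted carbon at nitrogen path lie 0.6 kcal/mol apart, which counts as about the same. The substituted carbon at oxygen path and the substituted carbon at nitrogen path lie too close to name a winner. At the product end of each path, the reaction energy in electronic energy between the separate, relaxed molecules of the two sides at ωB97M-V/def2-TZVP//B3LYP-D3(BJ)/def2-SVP in the gas phase on the substituted carbon at nitrogen path, -47.8 kcal/mol, and that on the substituted carbon at oxygen path, -47.8 kcal/mol, are about the same.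

The two transition states can also be compared atom by atom. At O7, the end of the chain that meets a different carbon on each path, the charge on O7 at the transition state of the substituted carbon at nitrogen path, -0.27 e, is more positive than that at the transition state of the substituted carbon at oxygen path, -0.30 e. At N3, the charge on N3 at the transition state of the substituted carbon at nitrogen path, -0.16 e, and that at the transition state of the substituted carbon at oxygen path, -0.14 e, are about the same. The alkyne carbons show C4 with a charge of -0.15 e at the transition state of the substituted carbon at nitrogen path and C5 with a charge of -0.02 e. Their counterparts show C5 with a charge of 0.04 e at the transition state of the substituted carbon at oxygen path and C4 with a charge of -0.20 e.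

One further comparison remains, and the barrier in electronic energy above the separated molecules at B3LYP-D3(BJ)/def2-SVP in the gas phase on the substituted carbon at oxygen path, 22.0 kcal/mol, is lower than that on the substituted carbon at nitrogen path, 23.3 kcal/mol.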